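I read the drawing before anything else: `c12ccccc2cc(CN[C@@H](Cn2[n:6]cc(c(c2=O)Cl)Cl)CO)cn1.[CH3:2][Cl:7]>>[n+:6]1(cc(Cl)c(c(n1C[C@H](NCc1cc2ccccc2nc1)CO)=O)Cl)[CH3:2].[Cl-:7]`. N6 is a ring nitrogen of the substrate. Its two ring neighbours are a carbon bearing one hydrogen and the ring nitrogen that carries the side chain. That second nitrogen sits next to the carbonyl carbon. The ring with the carbonyl group has six atoms, and two chlorine atoms sit on neighbouring carbons of it. C2 is the methyl carbon of the chloromethane, and it bears Cl7. In the product N6 bears a methyl group and a positive formal charge, and Cl7 stands alone as chloride. So N6-C2 forms and C2-Cl7 breaks. The step is a displacement of halide from an alkyl halide by a pyridine-type nitrogen.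

How high is the barrier of this step? And which number do I mean by that word? I fix my setting now: the scale is gas-phase electronic energy, from the isolated molecules, except where stated. Both geometries and energies are those of OrbMol v2, a neural network potential. The saddle point of this step carries a barrier of 37.1 kcal/mol above the separated molecules, in electronic energy. The barrier comes from one starting conformer.

I turn to free energy next. Treating low modes after Grimme gives each vibration an entropy between that of a harmonic oscillator and that of a free rotor, closer to the rotor the softer the vibration, while zero-point energy and enthalpy stay harmonic. The same saddle point now carries a barrier of 50.9 kcal/mol above the isolated molecules, in free energy (298 K, 1 atm, Grimme's treatment of low modes). On the scale of free energy, the barrier counted from the separated molecules is 13.8 kcal/mol higher than in electronic energy.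

Where does the count begin? I have taken the isolated molecules so far. I now take the pair that the substrate and the chloromethane form, and I go back to electronic energy. Here the saddle point carries a barrier of 44.2 kcal/mol above the complex of both partners, in electronic energy. Counting from the partners' complex instead of the isolated molecules adds 7.1 kcal/mol to the electronic barrier. One number remains for this pair, and it is a barrier of 46.2 kcal/mol above the partners' complex, in free energy. The potential aims to copy ωB97M-V with def2-TZVPD.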